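Question: in the step `COC(=O)C[N:3]=[C:10]=[N:5]C.C[C:9](=[O:1])[OH:2]>>COC(=O)C[NH:3]/[C:10](=[N:5]/C)[O:1][C:9](C)=[O:2]`, which bonds are new on the product side, which are gone, and what does the calculation give for the step as a whole?

Read from the drawing, the methylene group that carries the methyl ester sits on N3 of `C[N:5]=[C:10]=[N:3]CC(=O)OC`, a methyl group sits on N5, and C10 stands between the two nitrogens. In the partner `C[C:9](=[O:1])[OH:2]`, a methyl group sits on C9, O1 is the carbonyl oxygen on C9, and O2 is the hydroxyl oxygen, which bears H2.

The step drawn here, read from left to right, is an addition of a carboxylic acid to a carbodiimide over a ring of six, giving the O-acylisourea.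

The product side is one molecule, `C/[N:5]=[C:10](/[NH:3]CC(=O)OC)[O:1][C:9](C)=[O:2]`, and it holds two new bonds. C10-O1 forms, joining the central carbon of the carbodiimide to the carbonyl oxygen of the acid. N3-H2 forms, placing H2 on the nitrogen that bears the methylene group. One bond is gone: O2-H2 breaks, and the acid gives up its hydroxyl hydrogen. N3-C10 drops to a single bond. O1-C9 also drops to a single bond, while C9-O2 rises to a double bond. The two oxygens of the acid thereby exchange their roles: O2 is now the carbonyl oxygen of the acyl group, and O1 is the bridging oxygen between C9 and C10.

A reaction energy here is the product side's energy less the reactant side's, taken between the separate, relaxed molecules of the two sides; in this class two molecules become one; everything here is at B3LYP-D3(BJ)/def2-SVP in the gas phase, the geometries and harmonic frequencies too; each species counts as an ideal gas at 1 atm, 298.15 K. A correction of +15.5 kcal/mol leads from this step's reaction energy of -21.0 kcal/mol in electronic energy to -5.5 kcal/mol in free energy. The entropy term alone comes to +13.4 kcal/mol: the product is one molecule where two moved and turned freely, and that motion is now vibration; zero-point energy and thermal enthalpy make up the other +2.1 kcal/mol of the correction. Whatever the class, over 22,021 computed steps in which two molecules become one, the largest with 28 non-hydrogen atoms, around a median of +18.1 kcal/mol, four in five of the corrections lie from +16.1 kcal/mol to +19.7 kcal/mol; so a step of no known class is estimated by its electronic reaction energy plus 18.1 kcal/mol, with 2.0 kcal/mol as the margin. That count is mostly of cycloadditions, though, and a whole class of any kind can lie outside its margin, often at about 15 kcal/mol. Set apart as this class, 49 counted steps show a median correction of +15.1 kcal/mol, with +14.5 kcal/mol to +16.5 kcal/mol for four in five; the step told here stands inside that range. The reaction energy in free energy of a further step of this class is estimated by its electronic reaction energy plus 15.1 kcal/mol, the margin being 1.4 kcal/mol, as far as that range reaches from the median; it is the correction's spread that the margin measures: how accurate the reaction energy is at this level is another matter. Here the rule by the count of molecules yields -2.9 kcal/mol and the calculation -5.5 kcal/mol: a gap of 2.6 kcal/mol, outside that rule's margin of 2.0 kcal/mol. By the class's median, -21.0 kcal/mol plus 15.1 kcal/mol, the estimate for this step is -5.9 kcal/mol: a gap of 0.4 kcal/mol to the computed -5.5 kcal/mol, inside the class's margin of 1.4 kcal/mol; here the class's rule comes nearer.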